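The bonds to be made and broken in `CC(C)(C)c1cccc[c:3]1-[c:7]1[n:8][o:2][c:1](=O)[o:6]1>>CC(C)(C)c1cccc[c:3]1[N:8]=[C:7]=[O:6].O=[C:1]=[O:2]` are named by the labels on the atoms: C3-N8 forms, while C3-C7, N8-O2 and C1-O6 break. As drawn, from left to right, this step is a loss of carbon dioxide from a dioxazolone to an isocyanate (the Lossen type). The reactant is built from a five-membered ring of C7, N8, O2, C1 and O6, in which C1 also carries a carbonyl oxygen, and C7 is joined to C3 of a benzene ring. The carbon next to C3 in that benzene ring bears a tert-butyl group. In the drawn products, C3 carries N8, and N8, C7 and O6 form a chain in the isocyanate, while C1 and O2 end up in carbon dioxide. C7-O6 rises to a double bond, and O2-C1 rises to a double bond as well. The benzene ring and its tert-butyl group appear unchanged on both sides of the arrow. What is open is how high the path climbs and how these changes are distributed along it.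

For the path that follows, unless something else is named, an energy here is an electronic energy at B3LYP-D3(BJ)/def2-SVP in the gas phase, and a barrier is counted from the minimum at the reactant end of the path. Throughout, bond orders are Wiberg bond orders in the IAO basis. The atoms to watch along the path are C3, N8, C7, O2, C1 and O6, taken from the reactant end. 1% into the stretch of the path in which the bonds change, the electronic energy at B3LYP-D3(BJ)/def2-SVP in the gas phase stands at 6.2 kcal/mol above the minimum at the reactant end of the path; C3-N8 is 2.40 Å long (bond order 0.01), C3-C7 is 1.50 Å long (0.98), N8-O2 is 1.48 Å long (0.93), C1-O6 is 1.49 Å long (0.85).

How high is the transition state? The calculation gives a barrier in electronic energy above the minimum at the reactant end of the path at B3LYP-D3(BJ)/def2-SVP in the gas phase that comes to 36.0 kcal/mol, with a barrier in electronic energy above the minimum at the reactant end of the path at ωB97M-V/def2-TZVP//B3LYP-D3(BJ)/def2-SVP in the gas phase that comes to 40.5 kcal/mol beside it. The path runs in one stage. Where does the transition state lie? The transition state lies at 31% of the stretch of the path in which the bonds change. Judged by how far the bond changes have come at the transition state, 44% on average (under 40% early, over 60% late), the transition state is central; the per cent of the stretch says where it lies on the way, which is another measure.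

The five-membered ring holds N8-O2 and C1-O6, and C3-N8 and C3-C7 both end at C3. At the transition state, how do the two ring bonds stand beside the two bonds at C3? N8-O2 is further along than C3-N8 at the transition state, and N8-O2 is further along than C3-C7 at the transition state. Likewise, C1-O6 is further along than C3-N8 at the transition state, and C1-O6 is further along than C3-C7 at the transition state.

Do the bonds change together or one after the other? Along the path C3-N8 lags behind N8-O2, and along the path C3-C7 lags behind N8-O2. Likewise, along the path C3-N8 lags behind C1-O6, and along the path C1-O6 changes before C3-C7. Placed on the stretch, C1-O6 is half changed at 18% of the stretch of the path in which the bonds change, and N8-O2 is half changed at 25% of that stretch. For the two bonds at C3, C3-N8 is half changed at 53% of that stretch, and C3-C7 is half changed at 56% of that stretch.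

Return now to C3 and its two partners, C7 and N8. 75% into the stretch of the path in which the bonds change, the electronic energy at B3LYP-D3(BJ)/def2-SVP in the gas phase stands at 8.9 kcal/mol below the minimum at the reactant end of the path; C3-N8 is 1.51 Å long (bond order 0.84), C3-C7 is 1.86 Å long (0.21), N8-O2 is 2.62 Å long (0.00), C1-O6 is 2.46 Å long (0.02). At 75% of that stretch the path is not yet at its end: the energy there lies 41.9 kcal/mol above the minimum at the product end of the path. For the step as drawn, the calculation gives a reaction energy in electronic energy between the minima at the two ends of the path at B3LYP-D3(BJ)/def2-SVP in the gas phase that comes to -50.8 kcal/mol.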